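In `N#C[CH2:2][O:3][CH2:6][C:5]#[N:8]` an ether oxygen, O3, joins two methylene carbons, C2 and C6, and each of these carries a cyano group. The cyano group on C6 is the one that takes part, through C5 and N8; the cyano group on C2 stays as drawn on both sides of the reaction. The products are `[NH:8]=[C:5]=[CH2:6]` and `N#C[CH:2]=[O:3]`. Reading the two sides against each other, H2 leaves C2 and arrives at N8: C2-H2 breaks and N8-H2 forms. The ether link O3-C6 breaks, which separates the two fragments. In the same step C2-O3 rises to a double bond, C6-C5 rises to a double bond, and the triple bond C5-N8 drops to a double bond. At the saddle point the reacting atoms form a ring of six atoms: C2, H2, N8, C5, C6 and O3.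

The saddle point and the minima on both sides of it were optimised at B3LYP-D3(BJ)/def2-SVP; every other level enters as a single point on those geometries. Two questions are open. How high is the barrier for this fragmentation at each level? By how much does the number move when the level is changed while the geometries are kept?

As to the convention, energies are given in electronic energy at B3LYP-D3(BJ)/def2-SVP in the gas phase, unless something else is named, and a barrier is counted from the minimum at the reactant end of the path. For the step as optimised, the calculation gives a barrier of 53.7 kcal/mol in electronic energy above the minimum at the reactant end of the path at B3LYP-D3(BJ)/def2-SVP in the gas phase. With the same functional and basis set, the dispersion term left out, the calculation gives a barrier of 54.6 kcal/mol in electronic energy above the minimum at the reactant end of the path at B3LYP/def2-SVP//B3LYP-D3(BJ)/def2-SVP in the gas phase. With the other functional and its own basis set, the calculation gives a barrier of 64.0 kcal/mol in electronic energy above the minimum at the reactant end of the path at ωB97M-V/def2-TZVP//B3LYP-D3(BJ)/def2-SVP in the gas phase.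

The reaction energies come next, in the same order of levels. The geometry's own level yields a reaction energy of 22.7 kcal/mol in electronic energy between the minima at the two ends of the path at B3LYP-D3(BJ)/def2-SVP in the gas phase. The first single point yields a reaction energy of 22.0 kcal/mol in electronic energy between the minima at the two ends of the path at B3LYP/def2-SVP//B3LYP-D3(BJ)/def2-SVP in the gas phase. The second single point yields a reaction energy of 26.0 kcal/mol in electronic energy between the minima at the two ends of the path at ωB97M-V/def2-TZVP//B3LYP-D3(BJ)/def2-SVP in the gas phase.

There remain the shifts of the barrier against the geometry's own level. According to the calculation, going from B3LYP-D3(BJ)/def2-SVP to B3LYP/def2-SVP//B3LYP-D3(BJ)/def2-SVP, in electronic energy in the gas phase, moves the barrier, counted from the minimum at the reactant end of the path, by 0.9 kcal/mol, which counts as about the same. For the second change of level, going from B3LYP-D3(BJ)/def2-SVP to ωB97M-V/def2-TZVP//B3LYP-D3(BJ)/def2-SVP, in electronic energy in the gas phase, raises the barrier, counted from the minimum at the reactant end of the path, by 10.2 kcal/mol.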